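Which bonds have to be made and which broken, and between which atoms, in `Cl[C:8]#[N+:4][N-:7]c1ccccc1.N#Cc1cccc([C:2]#[CH:9])c1>>N#Cc1cccc(-[c:2]2[c:8](Cl)[n:4][n:7](-c3ccccc3)[cH:9]2)c1`?

The step drawn here, read from left to right, is a 1,3-dipolar cycloaddition of a nitrile imine to an alkyne.

Two bonds form, C8-C2 and N7-C9, and no pair of atoms bonded on the left stands apart on the right. C8-N4 and C2-C9, each drawn triple on the left, are ring bonds on the right.

What is the molecule that carries C8? It is `Cl[C:8]#[N+:4][N-:7]c1ccccc1`, a chain of C8, N4 and N7 with a formal positive charge on N4 and a formal negative charge on N7. C8 bears a chlorine atom, and N7 bears a phenyl ring.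

What is its partner? It is `[CH:9]#[C:2]c1cccc(C#N)c1`, a benzene ring with two substituents in meta relation, a cyano group and the alkyne. C2 is the alkyne carbon bonded to that ring, and C9 is the other alkyne carbon, which bears a hydrogen atom.

What stands on the right? One molecule, `N#Cc1cccc(-[c:2]2[cH:9][n:7](-c3ccccc3)[n:4][c:8]2Cl)c1`, a pyrazole: a five-membered ring of C2, C8, N4, N7 and C9 that carries no formal charge. Its two nitrogen atoms are neighbours.

Which end of the alkyne meets which end of the chain? The hydrogen-bearing carbon is joined to the phenyl-bearing nitrogen, and the aryl-bearing carbon is joined to the chlorine-bearing carbon.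

The energies are electronic, in the gas phase; the two levels differ in how the energy is computed, not in the structures: the geometries are those of B3LYP-D3(BJ)/def2-SVP; by reaction energy is meant the difference between the separate, relaxed molecules of the two sides. For this step the calculation gives a reaction energy of -105.3 kcal/mol at B3LYP/def2-SVP and of -113.5 kcal/mol at B3LYP-D3(BJ)/def2-SVP: the reaction energy shifts by -8.2 kcal/mol. In this class, with 384 steps counted, the median shift is -7.7 kcal/mol, with eight of ten between -9.7 kcal/mol and -5.3 kcal/mol; this step, one of those counted, lies inside that span. With a further step of this class in hand, take 7.7 kcal/mol off its reaction energy at B3LYP/def2-SVP to estimate the one at B3LYP-D3(BJ)/def2-SVP, give or take 2.4 kcal/mol, that span's farthest reach from its median; it is the shift's spread that the margin measures: how near either level comes to the true value is another matter. Applied to this step, the rule turns -105.3 kcal/mol into -113.0 kcal/mol (less 7.7 kcal/mol), against -113.5 kcal/mol at B3LYP-D3(BJ)/def2-SVP, a gap of 0.5 kcal/mol, inside the margin.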